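The problem as it is set: take the step `C1O[C@@H:4]2[CH2:9][CH2:3][C@H:5]12>>[CH2:3]=[CH2:9].C1O[CH:4]=[CH:5]1`, in which a four-membered carbon ring fused to a four-membered ring ether gives ethene and an unsaturated four-membered ether. How high is the barrier, and what is the reaction energy? For the convention of the answer, the level is B97-D3/def2-mSVP in the gas phase and the energies are given in electronic energy with zero-point energy, unless something else is named; a barrier is counted from the reactant as the data set optimised it. The energies at B97-D3/def2-mSVP are those of the data set of Grambow, Pattanaik and Green; the set checked that the motion of the imaginary mode fits the bonds that change and reports no path followed down from the saddle point; bond orders, charges and any energy named at B3LYP-D3(BJ)/def2-SVP are ours, on the data set's geometries.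

What has to be known at the outset is which bonds change, and that can be read off the drawn structures. The carbon ring holds C3, C9, C4 and C5. C4 bears the ring oxygen, and C5 is bonded to the methylene group of the ether ring. C3-C5 breaks, and C9-C4 breaks. C3-C9 rises to a double bond in ethene, and C4-C5 rises to a double bond in the other product. The four reacting atoms form a ring of four at the saddle point.

What can be said of the barrier without a computer? The forecaster reasoned that splitting two bonds of such a ring at once is electronically unfavourable and should cost a high price. It thought that opening the carbon ring and the coupling of the new double bond to the ring oxygen would help. It also held that the product keeps a four-membered ring, so that only part of this help would be felt at the saddle point. The forecaster concluded that the barrier should lie above ordinary pericyclic ones and below that of a plain four-membered carbon ring.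

The calculation gives a barrier of 79.3 kcal/mol in electronic energy with zero-point energy at B97-D3/def2-mSVP in the gas phase (above the reactant as the data set optimised it). On that point, the blind forecast of 44.0 kcal/mol for the barrier in electronic energy with zero-point energy at B97-D3/def2-mSVP in the gas phase (above the reactant as the data set optimised it) came out 35.3 kcal/mol too low.

What stands on the other side of the saddle point? The calculation gives a reaction energy of 18.4 kcal/mol in electronic energy with zero-point energy at B97-D3/def2-mSVP in the gas phase (between the two sides as the data set optimised them). For the back reaction it gives a 60.9 kcal/mol reverse barrier in electronic energy with zero-point energy at B97-D3/def2-mSVP in the gas phase (above the products as the data set optimised them together, as one complex).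

The next question is how the two breaking bonds compare at the saddle point. The forecaster argued that the oxygen on C4 would stabilise radical or cationic character growing there, whereas C5 was thought to have no such neighbour. It expected C9-C4 to be the more stretched of the two, and it expected C3-C5 to be only moderately lengthened.

What are the lengths to begin with? The reactant shows a C3-C5 distance of 1.56 Å in the reactant as the data set optimised it and a C9-C4 distance of 1.55 Å. The saddle point shows lengths of 2.20 Å for C3-C5 and 2.17 Å for C9-C4 at the transition state. For the bond at the carbon without oxygen, the forecast of 1.92 Å for C3-C5 came out 0.28 Å too short. For the bond at the carbon with oxygen, the forecast of 2.25 Å for C9-C4 came out 0.08 Å too long, which counts as a hit.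

Lengths alone say nothing of how much bonding is left, and for that a definition is needed: by bond order is meant the Wiberg bond order in the IAO basis, by charge the IAO charge, at B3LYP-D3(BJ)/def2-SVP on the data set's geometries. On what remains of the two bonds: the bond order of C3-C5 at the transition state, 0.33, and that of C9-C4, 0.31, are about the same. On how far each has come: C3-C5 stands at 67% of its change in bond order at the transition state, and C9-C4 stands at 69% of its change in bond order. The calculation adds a synchronicity of 0.98 at the transition state. The two bonds that become double bonds appear as C3-C9 with a bond order of 1.30 at the transition state and C4-C5 with a bond order of 1.07. On where the saddle point stands between the two sides: this is a late transition state.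

Does charge gather at the oxygen-bearing carbon? In the reactant the calculation gives a charge of 0.11 e on C4 in the reactant as the data set optimised it and a charge of -0.14 e on C5. At the transition state it gives a charge of 0.26 e on C4 at the transition state and a charge of -0.45 e on C5. The ethene carbons carry a charge of -0.11 e on C3 and a charge of -0.46 e on C9.

The answer: a barrier of 79.3 kcal/mol in electronic energy with zero-point energy at B97-D3/def2-mSVP in the gas phase (above the reactant as the data set optimised it); a reaction energy of 18.4 kcal/mol in electronic energy with zero-point energy at B97-D3/def2-mSVP in the gas phase (between the two sides as the data set optimised them).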